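I start from the drawing: `CN1[CH2:5][C:7](Oc2ccccc2)=[C:2](C)[CH2:6]1>>Cn1[cH:5][c:7](Oc2ccccc2)[c:2](C)[cH:6]1.[H][H]`.

H5-H6 has to form. H5-C5 and C6-H6 have to break. So two carbon-hydrogen bonds go, and one new bond joins the two hydrogens. C5 and C6 both sit on the ring nitrogen, which carries a methyl group. The ring has five atoms: that nitrogen, C5, C7, C2 and C6. C7 bears the phenoxy group, and C2 bears a methyl group. In the product, C5-C7 and C2-C6 gain double-bond character, and C7-C2 drops to a single bond. The step drawn here, read from left to right, is a loss of dihydrogen from a five-membered ring (a 1,4-elimination across the ring).

Now I fix the structures. The saddle point and the minima on both sides were optimised at B3LYP-D3(BJ)/def2-SVP, in the gas phase. Every other level here is a single point on those structures. I have four questions. How high is the barrier at the level of the optimisation? What does each other level give for it? What does each level give for the reaction energy? How large is each shift against the level of the optimisation?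

I need energies now. Unless something else is named, an energy here is an electronic energy at B3LYP-D3(BJ)/def2-SVP in the gas phase, and a barrier is counted from the reactant at its lowest located minimum. For the step itself, the calculation gives a 47.6 kcal/mol barrier in electronic energy above the reactant at its lowest located minimum at B3LYP-D3(BJ)/def2-SVP in the gas phase.

Next I take the two levels that share a basis set. The first of them gives a 53.0 kcal/mol barrier in electronic energy above the reactant at its lowest located minimum at B3LYP/6-31G(d)//B3LYP-D3(BJ)/def2-SVP in the gas phase. The second gives a 52.0 kcal/mol barrier in electronic energy above the reactant at its lowest located minimum at M06-2X/6-31G(d)//B3LYP-D3(BJ)/def2-SVP in the gas phase. The remaining level has a basis set of its own, and it gives a 50.2 kcal/mol barrier in electronic energy above the reactant at its lowest located minimum at ωB97M-V/def2-TZVP//B3LYP-D3(BJ)/def2-SVP in the gas phase.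

Now the two ends of the step, in the same order. I start with a reaction energy of 8.7 kcal/mol in electronic energy between the separate, relaxed molecules of the two sides at B3LYP-D3(BJ)/def2-SVP in the gas phase. Then I write down a reaction energy of 9.4 kcal/mol in electronic energy between the separate, relaxed molecules of the two sides at B3LYP/6-31G(d)//B3LYP-D3(BJ)/def2-SVP in the gas phase. Next comes a reaction energy of 12.0 kcal/mol in electronic energy between the separate, relaxed molecules of the two sides at M06-2X/6-31G(d)//B3LYP-D3(BJ)/def2-SVP in the gas phase. I finish this list with a reaction energy of 10.8 kcal/mol in electronic energy between the separate, relaxed molecules of the two sides at ωB97M-V/def2-TZVP//B3LYP-D3(BJ)/def2-SVP in the gas phase.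

I return to the saddle point for the shifts, level by level. Going from B3LYP-D3(BJ)/def2-SVP to B3LYP/6-31G(d)//B3LYP-D3(BJ)/def2-SVP, in electronic energy in the gas phase, raises the barrier, counted from the reactant at its lowest located minimum, by 5.5 kcal/mol. I take the next level: going from B3LYP-D3(BJ)/def2-SVP to M06-2X/6-31G(d)//B3LYP-D3(BJ)/def2-SVP, in electronic energy in the gas phase, raises the barrier, counted from the reactant at its lowest located minimum, by 4.5 kcal/mol. One level remains: going from B3LYP-D3(BJ)/def2-SVP to ωB97M-V/def2-TZVP//B3LYP-D3(BJ)/def2-SVP, in electronic energy in the gas phase, raises the barrier, counted from the reactant at its lowest located minimum, by 2.6 kcal/mol.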